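`CN(C)C[C:3](N)=[O:5].[H][H]`

The reacting carbon C3 is the carbonyl carbon of a primary amide: as drawn, it bears an amino group, the doubly bound oxygen O5 and a methylene group, and that methylene group links C3 to the nitrogen of a dimethylamino group. The partner is dihydrogen, two atoms Ha and Hb joined by one bond and bearing nothing else, and both molecules are drawn without formal charge. With labels on the reacting atoms, the step is `CN(C)C[C:3](N)=[O:5].[H][H]>>CN(C)C[CH:3](N)[OH:5]`. A carbon-hydrogen bond forms, a hydrogen-oxygen bond forms, a hydrogen-hydrogen bond breaks and a carbon-oxygen double bond becomes a single bond: this step and the other members of its class, steps that start from two molecules, taken from a public data set and computed anew, share this pattern of bonds. In the steps of one class the same bonds change and the same ones share an atom; the members have at most 9 non-hydrogen atoms. Here the one molecule of dihydrogen supplies both hydrogens, and the two atoms of the amide that receive them are directly bonded to each other. Ha-Hb breaks. On the carbon side of the amide, the new C3-Hb bond forms; on the oxygen side, the new O5-Ha bond forms. C3-O5 drops to a single bond. At the saddle point, C3, O5, Ha and Hb make up a ring of four atoms. In the product `CN(C)C[CH:3](N)[OH:5]`, C3 now bears the hydrogen Hb and O5 is a hydroxyl oxygen bearing Ha. Both barriers count from the separated molecules, at B3LYP-D3(BJ)/def2-SVP in the gas phase, with geometries and harmonic frequencies of that level; in this class two molecules meet at the saddle point. A barrier with zero-point energy is the electronic barrier plus the change in the energy that vibrations retain at absolute zero. With zero-point energy the barrier of this step reads 67.8 kcal/mol, in electronic energy 66.0 kcal/mol: they differ by the correction, +1.8 kcal/mol. Four in five of 44 counted steps of the class show a correction from +1.1 kcal/mol to +3.0 kcal/mol, median +1.8 kcal/mol; this step's correction lies inside that range. On a further step of the class add 1.8 kcal/mol to the electronic barrier and keep a margin of 1.2 kcal/mol: that held in at least four of five counted steps. Applied here the rule yields 67.8 kcal/mol, the calculation 67.8 kcal/mol; that leaves 0.0 kcal/mol, which is inside the margin.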